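In `C=[CH:8][C:7](C)=[C:9](N)[NH2:4]>>C[C:7]#[C:9]N.C=[CH:8][NH2:4]`, two amino groups sit on C9, while a methyl group and a vinyl group sit on C7, with C8 as the vinyl carbon bonded to C7. The steps of one class all share one pattern of changing bonds between the same elements; in this step a carbon-nitrogen bond forms, a carbon-carbon bond breaks, a carbon-nitrogen bond breaks and a carbon-carbon double bond becomes a triple bond; the members are steps that start from one molecule, taken from a public data set and computed anew. The sorting looks at the changing bonds and at which of them share an atom, at nothing beyond in the molecule; the members hold up to 10 non-hydrogen atoms.

What is the starting molecule? It is an open-chain diene. Its carbon chain runs from the methylene end through C8 and C7 to C9, with a double bond at each end of the chain and C7-C8 as the single bond between them.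

Which atoms react? There are four of them: N4, C8, C7 and C9. N4 is the nitrogen of one of the two amino groups and is bonded to C9. C8 bears one hydrogen and the methylene end. At the saddle point these reacting atoms form a ring of four atoms.

Which bonds change? The step breaks C7-C8 and C9-N4 and forms N4-C8, which joins the amino nitrogen to the vinyl carbon.

What comes out? Two molecules result. In `C[C:7]#[C:9]N`, C9-C7 is drawn as a triple bond, with the methyl group on C7 and the remaining amino group on C9. In `C=[CH:8][NH2:4]`, the vinyl group now bears N4.

Gas phase, electronic energies, barriers from the minimum at the reactant end of the path; the geometries come from B3LYP-D3(BJ)/def2-SVP. Between M06-2X/def2-TZVP and ωB97M-V/def2-TZVP this step's barrier moves by -0.5 kcal/mol: from 96.2 kcal/mol to 95.7 kcal/mol. The class's own record, 56 steps computed alike: a median move of -1.4 kcal/mol, eight of ten from -2.4 kcal/mol to -0.4 kcal/mol: this step lies inside that span. Take the barrier at M06-2X/def2-TZVP of a next step computed alike and add the median of its class; the barrier at ωB97M-V/def2-TZVP should lie within 1.0 kcal/mol of that: it held in eight of ten or more of these steps. If nothing is added, this step's barrier at M06-2X/def2-TZVP is 0.5 kcal/mol off the one at ωB97M-V/def2-TZVP; once the median is added the distance is 0.9 kcal/mol (the sum: 94.8 kcal/mol): within the allowance; here the barrier at M06-2X/def2-TZVP taken as it is lies nearer than the sum. This step is itself among the 56 steps counted.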